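How far along its path does the saddle point of this step lie, how does that go with the reaction energy, and does this step stand with its class?

On the left of `CC(=O)N(C)c1ccc(-[c:9]2[n:2][s:3][c:6](=O)[o:8]2)s1>>CC(=O)N(C)c1ccc([C:9]#[N+:2][S-:3])s1.O=[C:6]=[O:8]`, C9 carries a thiophene ring and C6 carries an exocyclic carbonyl oxygen. N2, S3 and O8 carry no substituent: each is bonded to its two neighbours in the heterocycle and to nothing else. The thiophene ring is joined to C9 through the carbon next to its own sulfur atom. The other carbon next to that sulfur bears an amide nitrogen, and this nitrogen carries a methyl group and an acetyl group. The thiophene ring stands between the amide group and C9.

The step drawn here, read from left to right, is a loss of carbon dioxide from a 1,3,4-oxathiazol-2-one to a nitrile sulfide.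

The reactant `CC(=O)N(C)c1ccc(-[c:9]2[n:2][s:3][c:6](=O)[o:8]2)s1` holds two rings joined by one bond: the thiophene and the heterocycle. The heterocycle is a five-membered ring. Going round it, the atoms are C9, N2, S3, C6 and O8, and O8 is bonded back to C9.

Two bonds of the heterocycle break: C9-O8 and S3-C6. With both of them gone the ring is open, and the atoms fall into two fragments. One fragment holds C6, O8 and the carbonyl oxygen. It departs as carbon dioxide, `O=[C:6]=[O:8]`, in which C6-O8 rises to a double bond. The other fragment holds C9, N2, S3 and the thiophene with its amide group. This is the nitrile sulfide `CC(=O)N(C)c1ccc([C:9]#[N+:2][S-:3])s1`, a linear chain as drawn, in which C9-N2 is a triple bond, N2 bears a formal positive charge and S3, at the end of the chain, a formal negative charge.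

Atom by atom, C9 goes from three neighbours to two, C6 from three to two, S3 from two to one and O8 from two to one, while N2 keeps its two. No bond forms between atoms that stand apart in the reactant. The nitrogen-sulfur bond is present on both sides of the arrow, C9 remains bonded to the thiophene, and the amide group is drawn the same on both sides. One molecule goes to two.

Counted from the minimum at the reactant end of the path, the energies are electronic, at B3LYP-D3(BJ)/def2-SVP in the gas phase; how far a bond has come is measured by the share made of its change in Wiberg bond order from end to end of the path. The step has a barrier of 32.2 kcal/mol and a reaction energy of +7.4 kcal/mol. The saddle point has C9-O8 at 2.06 Å (bond order 0.26) and S3-C6 at 2.15 Å (bond order 0.56). 60%: so far, on the mean, the two breaking bonds have come at the saddle point; over 144 steps of the class, computed alike, the median is 62%, and the middle eight tenths run from 61% to 62%: this step lies at the lower edge of that span, within a point of its end. Cut in two at their median reaction energy, +8.4 kcal/mol, these steps stand so: the less uphill half has its saddle points at a median of 62%, the other half at 62%: within a point of each other: in this class the two halves do not part; this step is of the less uphill half. Its class beside two others computed alike, in the order of their median reaction energies; each gives that median and the median of how far the bonds have come at the saddle points: 120 steps of the kind a 1,3-dipolar cycloaddition of a nitrile oxide to an alkyne: -76.2 kcal/mol, 18%; 32 steps of the kind a 1,3-shift of boron from carbon to oxygen in an alpha-boryl ketone: -14.0 kcal/mol, 52%; this step's own class, 144 steps: +8.4 kcal/mol, 62%. In 100 of every 100 steps of this step's class the bond that stands in C9-O8's place is further along at the saddle point than the one in S3-C6's, in 0 the other way round; in 0 the two are level or no call can be made; in this step C9-O8 is the further along. On a next step of this step's class allow for one point to either side of the class's median: eight of ten or more of its steps lie within that. On the same geometries the more reliable ωB97M-V/def2-TZVP gives this step a barrier of 39.8 kcal/mol and a reaction energy of +17.0 kcal/mol. At ωB97M-V/def2-TZVP the median reaction energy for this step's class would be about +17 kcal/mol in place of +8.4 kcal/mol.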